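Student: When methylhydrazine hands two hydrogens to acetaldehyde, how does the transfer run along the path, and how high is the climb?

Let us begin with what the drawings show. The aldehyde `C[CH:2]=[O:4]` has a carbonyl carbon, C2, which carries a methyl group and one hydrogen and is doubly bonded to O4. The hydrazine `C[NH:1][NH2:8]` has two neighbouring nitrogens. N1 bears a methyl group and the hydrogen H1. N8 is the terminal amino nitrogen, and H8 is one of its two hydrogens. The products are `[H]/[N:8]=[N:1]\C` and `C[CH2:2][OH:4]`. Four bonds to hydrogen are involved: N1-H1 breaks, N8-H8 breaks, H1-C2 forms, H8-O4 forms. In the drawn products N1-N8 rises to a double bond and C2-O4 drops to a single bond. The six reacting atoms N1, H1, C2, O4, H8 and N8 make up a ring at the transition state.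

What would one expect from the structures alone? A forecaster who saw no number reasoned that the two hydrogens should behave differently. It thought that H8 would move like a proton toward an oxygen able to accept it, so that this move should lead. It reasoned that H1 would move like a hydride toward a carbon that should take it up only with difficulty. The forecaster expected the oxygen to be protonated first, and it thought that the carbon would thereby become readier to receive H1. The forecaster pictured a single saddle point that would join a proton stage to a hydride stage, and it expected that saddle point to sit midway. It also argued that the hydrazine should be a poor giver of hydrogen, and that a strong carbonyl double bond would have to be given up, so it expected a high barrier.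

Now to the path itself. Two conventions are needed: barriers are counted from the complex of the two partners; unless something else is named they are given in electronic energy, in the gas phase, at B3LYP-D3(BJ)/def2-SVP, and the bond orders are of Wiberg's kind, in the IAO basis.

Look at the two contacts between the partners, from H1 to C2 and from H8 to O4, and at the two bonds from nitrogen to hydrogen. The calculation gives this situation: 24% into the stretch of the path in which the bonds change, the electronic energy at B3LYP-D3(BJ)/def2-SVP in the gas phase stands at 16.3 kcal/mol above the complex of the two partners; H1-C2 is 1.73 Å long (bond order 0.09), H8-O4 is 1.68 Å long (0.08), N1-H1 is 1.03 Å long (0.82), N8-H8 is 1.05 Å long (0.83).

Where does the top of the climb lie? According to the calculation, the transition state lies at 56% of the stretch of the path in which the bonds change. On its position, the blind forecast that the transition state would be central holds: judged by how far the bond changes have come, the transition state is central.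

Do the two hydrogens go one after the other? On the sequence, the forecast that N8-H8 would change before H1-C2 along the path stays open: the calculation does not settle it. On the form of the path, the forecast that the path would run in two stages does not hold: along the path the bonds change in one stage.

Next, look at the same four distances close to the product end, where H1 and H8 have changed owners. There, 98% into the stretch of the path in which the bonds change, the electronic energy at B3LYP-D3(BJ)/def2-SVP in the gas phase stands at 16.8 kcal/mol above the complex of the two partners; H1-C2 is 1.10 Å long (bond order 0.88), H8-O4 is 0.98 Å long (0.76), N1-H1 is 1.83 Å long (0.06), N8-H8 is 1.70 Å long (0.12).

How high is the top? The calculation gives a 35.9 kcal/mol barrier in electronic energy above the complex of the two partners at B3LYP-D3(BJ)/def2-SVP in the gas phase. On the same geometries it also gives a 46.0 kcal/mol barrier in electronic energy above the complex of the two partners at ωB97M-V/def2-TZVP//B3LYP-D3(BJ)/def2-SVP in the gas phase. As for the height, the blind forecast of 42.0 kcal/mol for the barrier in electronic energy above the complex of the two partners at B3LYP-D3(BJ)/def2-SVP in the gas phase came out 6.1 kcal/mol too high.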